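Let us begin with what the forecaster could see: the drawn structures, the bonds that change and the question asked. It saw no energy and no length from the calculation. We put the step on the board as drawn: `c1nc2c(n1C(C)C)nc(N[C@H](O)C[NH2+:8][C@:10](Oc1ccccc1)(C)[O-:1])nc2NCc1ccc(OC)cc1.c1[nH:3][c:5](=[O:6])ccc1>>c12c(nc(nc2n(C(C)C)cn1)N[C@@H](C[NH:8][C@:10]([OH:1])(Oc1ccccc1)C)O)NCc1ccc(OC)cc1.c1ccc[n:3][c:5]1[OH:6]`. The drawing shows a proton relay through 2-pyridone that turns a zwitterionic tetrahedral adduct into the neutral one.

Let us read the board atom by atom. In the substrate, C10 carries a methyl group, a phenoxy group, O1 and N8. O1 bears a negative formal charge, and N8 bears a positive one along with H8. The second molecule is a six-membered ring. In the pyridone, N3 carries H3, and O6 is the carbonyl oxygen on C5. On the right of the arrow, O1 carries the former H3 and O6 carries the former H8, and both molecules are neutral. N8 there has one hydrogen, and N3 has none. So two bonds form, O1-H3 and H8-O6, and two break, N8-H8 and N3-H3.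

What should such a step cost, and where should H8 stand at the top? The forecaster reasoned that the passage of H8 from N8 to O6 would be the remaining hurdle. It expected N8 to give up H8 readily once the negative charge next to it was gone. It expected O6 to be a good acceptor of that proton. The forecaster concluded that H8 should sit nearer N8 at an early transition state. That would mean a moderately stretched N8-H8 bond and a forming H8-O6 bond that should be long. For the barrier, the forecaster argued that the two molecules would begin well placed for the relay. It expected the cost to be only the distortion needed to bring the atoms into position.

Now to the calculation. The geometries and energies were produced by OrbMol v2 (a neural network potential). The measure is gas-phase electronic energy, from the minimum at the start of the path, unless noted; in that minimum the molecules form one complex.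

How high is the climb? The reactants face a 3.9 kcal/mol barrier. The blind guess of 3.5 kcal/mol for the barrier turned out 0.4 kcal/mol too low. The step as a whole carries a -3.3 kcal/mol reaction energy, between the path's two minima, the products staying together as one complex. The path started from one initial conformer.

Next come the bonds. The Wiberg bond orders were computed with GFN2-xTB. We take the proton between N3 and O1 to begin with. The reactant picture has N3-H3 at 1.06 Å at the start of the path. The transition state shows N3-H3 at 1.35 Å at the transition state beside O1-H3 at 1.15 Å at the saddle point. In bond orders the same saddle point carries an N3-H3 bond order of 0.36 and an O1-H3 bond order of 0.51. The product picture has an O1-H3 separation of 0.99 Å at the path's product end. The carbon-oxygen bonds at O1 and O6 appear at the saddle point with a C10-O1 bond order of 1.13 at the transition state and an O6-C5 bond order of 1.37.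

That leaves H8, between N8 and O6. The reactant picture has N8-H8 at 1.05 Å at the start of the path. At the saddle point we find N8-H8 at 1.10 Å in the transition structure. The guess of 1.18 Å for N8-H8 ended up 0.08 Å too long. The same bond carries an N8-H8 bond order of 0.70. On the O6 side, the product picture has H8-O6 at 1.00 Å at the path's product end. At the transition state this bond has an H8-O6 bond order of 0.18 at the saddle and an H8-O6 distance of 1.51 Å at the saddle. The guess of 1.35 Å for H8-O6 lay 0.16 Å too short. The potential imitates ωB97M-V/def2-TZVPD. The energy of the saddle point was lowered by three tenths of a kcal/mol, to match DFT on like steps.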